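The forecaster could see the drawn structures, the list of bonds that change, and the method to be used. It could see no energy, no length and no bond order. The reactant is `CC1CC1(O)C1(N)CN1`, with labels `N[C:7]1([C:1]2(O)C[CH:5]2[CH3:6])C[NH:4]1`: a three-membered carbon ring that carries a hydroxyl group on C1 and a methyl group, C6, on C5. C1 is joined to C7, and C7 belongs to a three-membered ring with nitrogen N4 and also bears an amino group. The product is the open chain `[CH2:6]=[CH:5]C/[C:1](O)=[C:7](/N)C[NH2:4]`. To get there, H6 leaves the methyl carbon, so that C6-H6 breaks and N4-H6 forms. In the same step C5-C1 breaks and N4-C7 breaks, which opens both small rings. As drawn, C5-C6 rises to a double bond and C1-C7 rises to a double bond.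

The forecaster reasoned that opening two small rings in one motion would set free much energy. It thought that this release should pull the barrier under that of an ordinary hydrogen shift of this kind. The forecaster also argued that taking a hydrogen from a plain methyl group should cost something, and that the two small rings would fix the reacting atoms in awkward positions. The forecaster concluded that the barrier would therefore not vanish. From the expected energy release the forecaster inferred that the transition state should lie on the reactant side. It expected C5-C1 to be clearly stretched but not yet broken, since it thought that this ring bond would lengthen readily once the hydrogen starts to move. It expected C6-H6 to be stretched by a smaller amount, with the hydrogen still closer to carbon than to nitrogen.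

Now to the calculation, geometry first. At the saddle point the reacting atoms N4, C7, C1, C5, C6 and H6 form a ring of six atoms. The methyl bond starts with C6-H6 at 1.10 Å at the reactant end of the path, and the optimised saddle point has C6-H6 at 1.27 Å at the transition state. On this bond, the forecast of 1.34 Å for C6-H6 is 0.07 Å longer than the calculated value and counts as a hit. The ring bond of the carbon ring comes next: the starting structure has C5-C1 at 1.50 Å at the reactant end of the path, and the saddle point has C5-C1 at 1.80 Å at the transition state. The forecast of 2.05 Å for C5-C1 is 0.25 Å longer than the calculated value. The other two bonds complete the geometry, with N4-H6 at 1.47 Å and N4-C7 at 2.34 Å.

What does the climb cost? For what comes now, energies are given in electronic energy at ωB97M-V/def2-TZVP//B3LYP-D3(BJ)/def2-SVP in the gas phase, unless something else is named, and a barrier is counted from the minimum at the reactant end of the path. The computed result is a barrier in electronic energy above the minimum at the reactant end of the path at ωB97M-V/def2-TZVP//B3LYP-D3(BJ)/def2-SVP in the gas phase that comes to 50.4 kcal/mol. Regarding that height, the blind forecast of 32.0 kcal/mol for the barrier in electronic energy above the minimum at the reactant end of the path at ωB97M-V/def2-TZVP//B3LYP-D3(BJ)/def2-SVP in the gas phase lies 18.4 kcal/mol under the calculated value. The step ends with a reaction energy of -16.7 kcal/mol in electronic energy between the minima at the two ends of the path at ωB97M-V/def2-TZVP//B3LYP-D3(BJ)/def2-SVP in the gas phase.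

How far have the bonds come at the top? A word on terms: by bond order is meant the Wiberg bond order in the IAO basis, by charge the IAO charge, at B3LYP-D3(BJ)/def2-SVP. For the two bonds to hydrogen, C6-H6 stands at 40% of its change in bond order at the transition state, and N4-H6 stands at 38% of its change in bond order. In the carbon ring, C5-C1 stands at 42% of its change in bond order. In the nitrogen ring, N4-C7 stands at 77% of its change in bond order. On average the four forming and breaking bonds stand at 49% of their change in bond order. As to where the saddle point sits on the path, the blind forecast that the transition state would be early does not hold: the saddle point is central.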